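`C[C@H]1[C@@H:7]([CH3:1])[C@H:4]1[CH3:8]`

A: The three-membered ring carries a methyl group on each of its carbons. C7 bears the methyl carbon C1, C4 bears the methyl carbon C8, and the third ring carbon has no label and keeps its methyl group. The step as drawn is `C[C@H]1[C@@H:7]([CH3:1])[C@H:4]1[CH3:8]>>C[C@@H]([CH2:7][CH3:1])[CH:4]=[CH2:8]`.

B: What has to change?

A: The ring bond C4-C7 breaks, and C8-H8 and C1-H1 break too. C1-H8 and C7-H1 form, and C8-C4 rises to a double bond. So H8 goes from C8 to C1, and H1 goes from C1 to C7. The drawing ends with C7 in an ethyl group and C4 in a vinyl group. The reacting atoms form a ring of six atoms at the transition state.

B: What would one expect from those structures alone?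

A: The forecaster reasoned that C4-C7 would be the weakest bond and the one to stretch first. It reasoned that two hydrogens would have to migrate in an awkward cyclic array. It assumed that alkyl centres would offer no charge stabilisation. The forecaster expected a barrier above ordinary pericyclic values, in the range of cyclopropane ring openings.

B: And what sequence would that give?

A: The forecaster argued that the hydrogens would find their new partners only once C4 and C7 had separated, and that C8-H8 would break later. It pictured two stages, ring opening and then hydrogen relay. The forecaster judged the transition state central, with the ring largely opened and the hydrogens still bridging.

B: Then let us walk the path from the reactant end. Which bonds do we watch?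

A: Unless something else is named, an energy here is an electronic energy at B3LYP-D3(BJ)/def2-SVP in the gas phase, and a barrier is counted from the minimum at the reactant end of the path. The bond orders are of Wiberg's kind, in the IAO basis. Watch C1-H1 and C4-C7. 26% into the stretch of the path in which the bonds change, the electronic energy at B3LYP-D3(BJ)/def2-SVP in the gas phase stands at 72.8 kcal/mol above the minimum at the reactant end of the path; C1-H8 is 2.06 Å long (bond order 0.05), C7-H1 is 1.48 Å long (0.16), C8-H8 is 1.12 Å long (0.90), C4-C7 is 2.07 Å long (0.66), C1-H1 is 1.19 Å long (0.75).

B: Where does the transition state lie?

A: The transition state lies at 44% of the stretch of the path in which the bonds change.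

B: How high is it?

A: In the calculation the climb comes out as a barrier in electronic energy above the minimum at the reactant end of the path at ωB97M-V/def2-TZVP//B3LYP-D3(BJ)/def2-SVP in the gas phase that comes to 93.6 kcal/mol. Beside it stands a barrier in electronic energy above the minimum at the reactant end of the path at B3LYP-D3(BJ)/def2-SVP in the gas phase that comes to 87.7 kcal/mol. The blind forecast of 70.0 kcal/mol for the barrier in electronic energy above the minimum at the reactant end of the path at B3LYP-D3(BJ)/def2-SVP in the gas phase came out 17.7 kcal/mol too low.

B: How far have the bonds moved at that point?

A: The blind forecast that the transition state would be central holds: the several forming and breaking bonds have made 42% of their change in bond order at the transition state, on average: by that measure (under 40% early, over 60% late) it is central; where it lies on the way, in per cent of the stretch, is another measure.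

B: Do the bonds change together or one after the other?

A: The blind forecast that C4-C7 would change before C8-H8 along the path holds: along the path C8-H8 lags behind C4-C7. C4-C7 reaches half of its change at 38% of the stretch of the path in which the bonds change, and C8-H8 reaches half of its change at 77% of that stretch. The blind forecast that the path would run in two stages does not hold: along the path the bonds change in one stage.

B: What about H8, then?

A: Look at C1-H8 and C8-H8. 51% into the stretch of the path in which the bonds change, the electronic energy at B3LYP-D3(BJ)/def2-SVP in the gas phase stands at 85.8 kcal/mol above the minimum at the reactant end of the path; C1-H8 is 1.90 Å long (bond order 0.19), C7-H1 is 1.19 Å long (0.66), C8-H8 is 1.18 Å long (0.76), C4-C7 is 2.15 Å long (0.25), C1-H1 is 1.52 Å long (0.24). At 51% of that stretch the path is not yet at its end: the energy there lies 90.0 kcal/mol above the minimum at the product end of the path. The calculation gives a -4.2 kcal/mol reaction energy in electronic energy between the minima at the two ends of the path at B3LYP-D3(BJ)/def2-SVP in the gas phase.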